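The structure under study is `[CH2:5](Cc1ccccc1)[C@@H:4]1[CH2:3][CH2:7][CH2:6][C@H:9]([CH2:8]Cc2ccccc2)[N:1]1[CH2:2]C#N`. Starting from the nitrile group at one end, the walk passes through the methylene C2 and reaches the ring nitrogen N1. N1 carries C2, C4 and C9, all carbon, which makes it a tertiary amine with a cyanomethyl group on it. From N1 the ring runs through C4, C3, C7, C6 and C9 and returns to N1. What happens here is a piperidine ring moving out of its chair. The moving part is the path C9-C6-C7-C3-C4-N1, which takes in every ring atom. C3, C7 and C6 are plain methylene units and carry no group. C4 and C9 flank N1, and both are stereocentres. Each bears a phenylethyl arm, beginning at C5 on C4 and at C8 on C9, and each arm runs through a further methylene to its phenyl ring. During the motion the ring folds, and no bond forms or breaks. The source of coordinates and energies is OrbMol v2, a neural network potential. The drawing leaves the shape open. Which groups stand axial in the chair, and which equatorial? In the chair, C8 on C9 is equatorial, C5 on C4 is equatorial and C2 on N1 is axial. A chair with an axial group need not be the lower of the ring's two chairs. What forms does the ring take at the two ends of the step? A chair lies at the start and a boat-like form at the end. How does the pucker of the ring change from point to point? The total pucker of the ring goes from 0.57 Å in the chair to 0.57 Å at the saddle and to 0.70 Å in the boat-like form. Does the geometry at N1 change during the fold? The sum of the three bond angles at N1 moves from about 340° through 335° at the transition state to about 340°. The potential mimics ωB97M-V/def2-TZVPD. What is the barrier, and where does the end of the step lie? The zero is the first minimum, with gas-phase electronic energy, save where noted. The path from the chair to the saddle point crosses an 8.4 kcal/mol barrier in electronic energy, and the same crossing carries a barrier of 8.5 kcal/mol in free energy at 298 K, low modes after Grimme. The barrier belongs to one initial conformer. The end lies 6.9 kcal/mol above the start in electronic energy. In free energy at 298 K the end lies at 6.6 kcal/mol against the start. The boat-like form sits behind a barrier of 1.5 kcal/mol in electronic energy for the way back. The step ends before the opposite chair, which was left out.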